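The one bond to be broken in `C[C:8]1(C)[C:4](=O)[CH:6]=[C:9]1Oc1ccccc1>>C[C:8](C)=[C:9](Oc1ccccc1)[CH:6]=[C:4]=O` is C4-C8, and no bond between unlinked atoms has to be made.

The step drawn here, read from left to right, is an electrocyclic ring opening of a cyclobutenone to a vinylketene.

What is the reactant? It is a four-membered ring in which C4 is bonded to C6 and C8, and C9 is bonded to C6 and C8. C4 is a carbonyl carbon. C6 carries one hydrogen and is joined to C9 by the double bond of the ring. C8 carries two methyl groups, and C9 carries a phenoxy group through its oxygen.

What is the product? The four carbons of the ring now form an open chain, running from C8 through C9 and C6 to C4, and the oxygen on C4 ends it.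

What becomes of the other bonds of the ring? C4-C6 rises to a double bond. C9-C8 rises to a double bond. C6-C9 drops to a single bond. C4 then carries two double bonds, one to C6 and one to its oxygen.

Barriers are told in electronic energy, at B3LYP-D3(BJ)/def2-SVP; every structure stays as optimised in the gas phase; a solvent model changes the energy alone; barriers are heights above the reactant at its lowest located minimum.

This step's barrier stands at 25.6 kcal/mol in the gas phase and at 26.7 kcal/mol in a conductor-like polarizable continuum model of toluene; that makes a shift of +1.1 kcal/mol.

Among the steps counted for the class, 919 in all, eight of ten shifts lie from +0.3 kcal/mol to +1.1 kcal/mol, around a median of +0.8 kcal/mol; this step belongs to those counted and lies at the upper edge of that span.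

When a further step of the class is taken up, the barrier in the gas phase plus 0.8 kcal/mol serves as the estimate of the one in the conductor-like model of toluene; the margin that goes with the estimate is 0.5 kcal/mol, the farthest that the span runs from its median; such a margin leaves the continuum model's own error aside; more than half of the median shift is margin here (0.5 kcal/mol of 0.8 kcal/mol): the direction carries to a further step, the size much less so.

Carried out on this step, the rule gives 25.6 kcal/mol plus 0.8 kcal/mol, that is 26.4 kcal/mol; computed in the conductor-like model of toluene, the barrier is 26.7 kcal/mol, and that leaves 0.3 kcal/mol, inside the margin; without the 0.8 kcal/mol of the rule the gap is 1.1 kcal/mol.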